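`C[c:4]1[n:3][n:6][cH:1][n:11][n:9]1.[CH:10]#[CH:2]>>C[C@@:4]12[N:3]=[N:6][C@@H:1]([N:11]=[N:9]1)[CH:2]=[CH:10]2`

`C[c:4]1[n:3][n:6][cH:1][n:11][n:9]1.C[C:10]#[CH:2]>>C[C@@:4]12[N:3]=[N:6][C@@H:1]([N:11]=[N:9]1)[CH:2]=[C:10]2C`

As drawn, from left to right, either reaction is a Diels-Alder reaction of an azine with an alkyne.

Both reactions start from one azine, a six-membered ring of four nitrogen atoms and two carbon atoms, and that ring carries a methyl group on one carbon and a hydrogen on the other. In the labelled drawings the ring runs C4, N3, N6, C1, N11, N9, with the ring's methyl group on C4 and its hydrogen on C1. The alkyne of the hydrogen member is ethyne and that of the methyl member is propyne; each has the triple bond C10-C2, and C2 bears a hydrogen in both. Two bonds form in each reaction: C4-C10 and C1-C2. No bond breaks as drawn. C4-N3, C4-N9, N6-C1 and N11-C1 drop to single bonds, N3-N6 and N9-N11 rise to double bonds, and C10-C2 drops to a double bond. The one group that is changed sits on C10, an atom that gains a bond: hydrogen in the hydrogen member, methyl in the methyl member. Each product is a bicyclic adduct with C4 and C1 as bridgeheads, linked by three two-atom bridges: N3-N6, N9-N11 and C10-C2.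

The level and the medium stay the same throughout: B3LYP-D3(BJ)/def2-SVP, in the gas phase; both kinds of energy are computed on one set of geometries, optimised at B3LYP-D3(BJ)/def2-SVP, with the harmonic frequencies from there; two barriers that lie 1.0 kcal/mol or less apart count as too close to call; the zero of both barriers is the separated molecules; for the free energies every molecule counts as an ideal gas at 1 atm and 298.15 K; at the saddle point the two molecules move as one: of two molecules' translation and rotation only one molecule's is left, and the free energy counts that loss where the electronic energy does not.

In electronic energy the calculation gives 14.2 kcal/mol for the hydrogen member and 15.3 kcal/mol for the methyl member: the hydrogen member has the lower barrier, by 1.1 kcal/mol.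

The barriers in free energy are 27.7 kcal/mol for the hydrogen member and 29.9 kcal/mol for the methyl member; the hydrogen member's is the lower by 2.2 kcal/mol.

From electronic energy to free energy the hydrogen member's barrier moves by +13.5 kcal/mol and the methyl member's by +14.6 kcal/mol; with its sign, as the methyl member's barrier less the hydrogen member's, the gap reads +1.1 kcal/mol and then +2.2 kcal/mol: a move of 1.1 kcal/mol.

Taking the counted pairs of the class together, 150 pairs of 119 reactions, by size, the median move is 13.5 kcal/mol for a barrier and 1.1 kcal/mol for a gap, and eight gaps of ten move by 1.7 kcal/mol or less; of the 74 pairs whose gap is called in electronic energy, the order in free energy is the same in 43, the reverse in 1 and too close to call in 30; the class's count takes in this pair too.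

Turning to a further pair of the class, the gap in free energy is usually found within 1.7 kcal/mol of the gap in electronic energy; a barrier by itself moves by 13.5 kcal/mol in the median, at least twice as far as a gap (1.1 kcal/mol); how true the harmonic treatment is lies outside these numbers.

This pair's gap moves by 1.1 kcal/mol, within the allowance of 1.7 kcal/mol; the order of the two holds, with the hydrogen member the lower in electronic energy as in free energy.

How often such an estimate holds was counted on some computed cases of the class; for further cases it may hold less often.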